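You start with the groups on the reacting atoms in `[CH:4]#[N+:5][CH2-:3].C1CC1[N:1]=[CH2:7]>>C1CC1[N:1]1[CH2:3][N:5]=[CH:4][CH2:7]1`. The step drawn here, read from left to right, is a 1,3-dipolar cycloaddition of a nitrile ylide to an imine. What does the ylide `[CH:4]#[N+:5][CH2-:3]` carry? C4 is a carbon with one hydrogen, triple-bonded to N5, which bears the formal positive charge; C3, the other neighbour of N5, is a methylene carbon with the formal negative charge. And the imine `[CH2:7]=[N:1]C1CC1`? N1 carries a cyclopropyl group and is double-bonded to C7, a methylene end. Which bonds change? C4-C7 forms between the ylide's hydrogen-bearing carbon and the imine's methylene end, C3-N1 forms, and C7-N1 drops to a single bond. The product `[CH:4]1=[N:5][CH2:3][N:1](C2CC2)[CH2:7]1` holds a new five-membered ring: N5 is neutral and double-bonded to C4, and N1 bears three single bonds. The geometries come from B3LYP-D3(BJ)/def2-SVP; the barriers, electronic energies in the gas phase, count from the separated molecules. +1.5 kcal/mol: by so much this step's barrier moves from B3LYP-D3(BJ)/def2-SVP, 6.4 kcal/mol, to B3LYP-D3(BJ)/def2-TZVP, 7.9 kcal/mol. Among the 31 steps of its class computed alike the median move is +1.8 kcal/mol; between +1.3 kcal/mol and +2.7 kcal/mol lie eight of ten: this step lies inside that span. The B3LYP-D3(BJ)/def2-TZVP barrier of a next step computed alike is estimated from its B3LYP-D3(BJ)/def2-SVP barrier by adding the class's median, and 0.9 kcal/mol is the allowance: no fewer than eight of ten counted steps lay within the allowance. Taken as it is, this step's barrier at B3LYP-D3(BJ)/def2-SVP misses the one at B3LYP-D3(BJ)/def2-TZVP by 1.5 kcal/mol; with the median added it reads 8.2 kcal/mol and misses by 0.3 kcal/mol: within the allowance. This step is itself among the 31 steps counted.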